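Which groups sit at the reacting atoms? In `C=[C:9]([N:4]=[CH2:8])[C:6](C)=O>>C=[C:9]1[N:4]([C:6](C)=O)[CH2:8]1` the carbon C9 has three neighbours as drawn: the carbonyl carbon C6 of an acetyl group, a terminal methylene carbon joined by a double bond, and the nitrogen N4. A class here gathers steps in which the same bonds change; in this step a carbon-carbon bond forms, a carbon-nitrogen bond forms, a carbon-carbon bond breaks and a carbon-nitrogen double bond becomes a single bond; its fellow members are steps that start from one molecule, from a public data set, recomputed here. The class takes in which changing bonds share an atom and leaves out all else in a structure; in size the members go up to 10 non-hydrogen atoms.

What is the reactant? It is an open molecule with a chain of four heavy atoms and two double bonds in that chain. One double bond runs from C9 to its terminal methylene carbon. The other runs from N4 to C8, a methylene carbon with two hydrogens. A single bond joins C9 to N4, and the acetyl group, with its methyl group and carbonyl oxygen, hangs on C9.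

Which bonds change? C6-C9 breaks, and C6-N4 forms: the acetyl group ends on the nitrogen. C9-C8 forms in the same step, and C8-N4 drops to a single bond.

What shape do the reacting atoms take at the saddle point? They form a ring of four atoms.

What is new in the product? It has a three-membered ring of C9, N4 and C8. In that ring N4 bears the acetyl group, and C9 bears the exocyclic double bond.

B3LYP-D3(BJ)/def2-SVP, gas phase, for energies, geometries and harmonic frequencies alike; in this class one molecule passes through the saddle point, and both barriers count from the minimum at the reactant end of the path. A barrier with zero-point energy is the electronic barrier plus the change in the energy that vibrations retain at absolute zero. This step's barrier goes from 80.9 kcal/mol in electronic energy to 78.5 kcal/mol with zero-point energy: by -2.4 kcal/mol. 99 steps of the class are counted: their median correction is -2.4 kcal/mol, and four of five run from -3.3 kcal/mol to -1.5 kcal/mol; this step's correction lies inside that range. For a further step of the class: its electronic barrier less 2.4 kcal/mol, margin 0.9 kcal/mol: enough in at least four of five counted steps. Here: 78.5 kcal/mol with the median correction, 78.5 kcal/mol by the calculation: 0.0 kcal/mol apart, inside the margin.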